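`CC(C)[c:9]1[c:1]([O:10][CH2:7][CH:4]=[CH2:11])cc[cH:5][cH:3]1`

The bonds to make and break in this step are C9-C11 and O10-C7, and you can read them off the reaction as drawn: `CC(C)[c:9]1[c:1]([O:10][CH2:7][CH:4]=[CH2:11])cc[cH:5][cH:3]1>>CC(C)[C@@:9]1([CH2:11][CH:4]=[CH2:7])[C:1](=[O:10])C=C[CH:5]=[CH:3]1`. Which does what? C9-C11 forms and O10-C7 breaks. On the left you see a benzene ring with an isopropyl group on C9 and, on the neighbouring C1, the oxygen O10 carrying the allyl chain C7, C4, C11. On the right, C9 holds the isopropyl group and the allyl chain, now bound through C11, and C1 carries a carbonyl group. Now check the bonds in between. C1-O10 rises to a double bond, C7-C4 rises to a double bond, and C4-C11 drops to a single bond. In the six-membered ring, C9-C1 and C3-C9 each drop to a single bond, and C5-C3 rises to a double bond. The step drawn here, read from left to right, is a Claisen-type [3,3]-sigmatropic rearrangement of an allyl vinyl or allyl aryl ether, sulfide or amine.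

The saddle point and the minima on both sides were optimised at B3LYP-D3(BJ)/def2-SVP in the gas phase. At that saddle point, six of the labelled atoms form a ring, and its shape is chair. Every other level you meet today is a single point on those structures. So how high is the barrier at the geometry's own level, and how far does the number differ at each of the others?

One convention for what comes: unless the sentence names something else, read every energy as electronic energy at B3LYP-D3(BJ)/def2-SVP in the gas phase and every barrier as measured from the reactant at its lowest located minimum. The climb to the saddle point comes out as a 33.9 kcal/mol barrier in electronic energy above the reactant at its lowest located minimum at B3LYP-D3(BJ)/def2-SVP in the gas phase. The product's end of the path carries a reaction energy of 12.7 kcal/mol in electronic energy between the reactant and the product, each at its lowest located minimum at B3LYP-D3(BJ)/def2-SVP in the gas phase.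

Stay with the same functional and change the basis set: what do you get from B3LYP-D3(BJ)/6-31G(d)? The calculation gives a 32.0 kcal/mol barrier in electronic energy above the reactant at its lowest located minimum at B3LYP-D3(BJ)/6-31G(d)//B3LYP-D3(BJ)/def2-SVP in the gas phase. For the product you have a reaction energy of 11.5 kcal/mol in electronic energy between the reactant and the product, each at its lowest located minimum at B3LYP-D3(BJ)/6-31G(d)//B3LYP-D3(BJ)/def2-SVP in the gas phase. Set against B3LYP-D3(BJ)/def2-SVP, B3LYP-D3(BJ)/6-31G(d)//B3LYP-D3(BJ)/def2-SVP lowers the barrier, counted from the reactant at its lowest located minimum, by 1.9 kcal/mol; both barriers are in electronic energy in the gas phase.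

Now take another functional on that basis set, M06-2X/6-31G(d). The step has a 41.4 kcal/mol barrier in electronic energy above the reactant at its lowest located minimum at M06-2X/6-31G(d)//B3LYP-D3(BJ)/def2-SVP in the gas phase. Its product end carries a reaction energy of 13.3 kcal/mol in electronic energy between the reactant and the product, each at its lowest located minimum at M06-2X/6-31G(d)//B3LYP-D3(BJ)/def2-SVP in the gas phase. Set against B3LYP-D3(BJ)/def2-SVP, M06-2X/6-31G(d)//B3LYP-D3(BJ)/def2-SVP raises the barrier, counted from the reactant at its lowest located minimum, by 7.5 kcal/mol; both barriers are in electronic energy in the gas phase.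

What about the same functional with the other basis set, M06-2X/def2-TZVP? You read a 40.8 kcal/mol barrier in electronic energy above the reactant at its lowest located minimum at M06-2X/def2-TZVP//B3LYP-D3(BJ)/def2-SVP in the gas phase. Beside it stands a reaction energy of 12.9 kcal/mol in electronic energy between the reactant and the product, each at its lowest located minimum at M06-2X/def2-TZVP//B3LYP-D3(BJ)/def2-SVP in the gas phase. Set against B3LYP-D3(BJ)/def2-SVP, M06-2X/def2-TZVP//B3LYP-D3(BJ)/def2-SVP raises the barrier, counted from the reactant at its lowest located minimum, by 6.9 kcal/mol; both barriers are in electronic energy in the gas phase.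

Two levels remain on that basis set. The first is PBE0-D3(BJ)/def2-TZVP, with a 35.4 kcal/mol barrier in electronic energy above the reactant at its lowest located minimum at PBE0-D3(BJ)/def2-TZVP//B3LYP-D3(BJ)/def2-SVP in the gas phase. For the product it has a reaction energy of 11.4 kcal/mol in electronic energy between the reactant and the product, each at its lowest located minimum at PBE0-D3(BJ)/def2-TZVP//B3LYP-D3(BJ)/def2-SVP in the gas phase. Set against B3LYP-D3(BJ)/def2-SVP, PBE0-D3(BJ)/def2-TZVP//B3LYP-D3(BJ)/def2-SVP raises the barrier, counted from the reactant at its lowest located minimum, by 1.5 kcal/mol; both barriers are in electronic energy in the gas phase.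

And the remaining one, ωB97M-V/def2-TZVP? The saddle point stands at a 39.5 kcal/mol barrier in electronic energy above the reactant at its lowest located minimum at ωB97M-V/def2-TZVP//B3LYP-D3(BJ)/def2-SVP in the gas phase. The product's end shows a reaction energy of 9.6 kcal/mol in electronic energy between the reactant and the product, each at its lowest located minimum at ωB97M-V/def2-TZVP//B3LYP-D3(BJ)/def2-SVP in the gas phase. Set against B3LYP-D3(BJ)/def2-SVP, ωB97M-V/def2-TZVP//B3LYP-D3(BJ)/def2-SVP raises the barrier, counted from the reactant at its lowest located minimum, by 5.6 kcal/mol; both barriers are in electronic energy in the gas phase.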